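How far along its path does the saddle point of this step lie, and where does that stand among steps of its kind?

Look at what the drawing puts on the reacting atoms in `C/[N:2]=[N+:4](\C)[N-:5]C(=O)C(F)(F)F.C1COC([C:7]#[CH:6])O1>>C[N:2]1[N:4](C)[N:5](C(=O)C(F)(F)F)[C:7](C2OCCO2)=[CH:6]1`: methyl groups on two nitrogens, a trifluoroacetyl group on a third, a dioxolane ring on one alkyne carbon and a lone hydrogen on the other.

The step drawn here, read from left to right, is a 1,3-dipolar cycloaddition of an azimine to an alkyne.

Take the azimine, `C/[N:2]=[N+:4](\C)[N-:5]C(=O)C(F)(F)F`, atom by atom. Its chain of three nitrogens runs N2, N4, N5. N2 carries a methyl group and is drawn with a double bond to N4. N4 carries the second methyl group and the formal positive charge. N5 carries the formal negative charge and the trifluoroacetyl group, whose carbonyl carbon is bonded directly to N5 and bears a trifluoromethyl group.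

The alkyne, `C1COC([C:7]#[CH:6])O1`, has its triple bond between C6 and C7. C6 is the terminal carbon and bears one hydrogen. C7 is bonded to the acetal carbon of the dioxolane ring, the ring carbon that stands between the two oxygens.

Now the bonds. N2 meets C6 and N5 meets C7. N2-C6 forms and N5-C7 forms, and these are the two new bonds of the step. N2-N4 drops to a single bond. C6-C7, triple in the alkyne, is a double bond in the product, `C[N:2]1[N:4](C)[N:5](C(=O)C(F)(F)F)[C:7](C2OCCO2)=[CH:6]1`. N4-N5 is drawn as a single bond on both sides of the arrow, and the formal charges on N4 and N5 are gone from the drawing of the product. No bond is drawn as breaking outright.

The new ring of the product runs N2, N4, N5, C7, C6 and back to N2. Around it the groups stay on their atoms: methyl groups on the neighbouring N2 and N4, the trifluoroacetyl group on N5, the dioxolane ring on C7 beside N5, and the hydrogen on C6, which is bonded to N2.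

Counted from the complex of the two partners, the energies are electronic, at B3LYP-D3(BJ)/def2-SVP in the gas phase; how far a bond has come is measured by the share made of its change in Wiberg bond order from end to end of the path.

13.6 kcal/mol up to the saddle point, -53.7 kcal/mol from end to end of the path.

The saddle point has N2-C6 at 2.09 Å (bond order 0.37) and N5-C7 at 2.22 Å (bond order 0.27).

There the two forming bonds have come 29% of their way on the mean; in its class, 158 steps computed alike, the median is 30% and eight of ten lie between 28% and 32%: this step lies at the lower edge of that span, within a point of its end.

Up to a reaction energy of -51.5 kcal/mol, their median, these steps make up the more downhill half, with saddle points at a median of 29%; the other half at 30%: within a point of each other: in this class the two halves do not part; this step is of the more downhill half.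

Three classes, computed alike and ordered by their median reaction energies, each with that median and, behind it, the median of how far the bonds have come at its saddle points: this step's own class, 158 steps: -51.5 kcal/mol, 30%; 2,117 steps of the kind a Claisen-type [3,3]-sigmatropic rearrangement of an allyl vinyl or allyl aryl ether, sulfide or amine: -16.3 kcal/mol, 44%; 409 steps of the kind a retro-hetero-Diels-Alder loss of carbon dioxide from a 3,6-dihydro-2-pyranone to a diene: -0.4 kcal/mol, 53%.

In this step's class the bonds have come within 2 points of the class's median in eight of ten or more of the steps: so much to allow for on a next step of the class.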